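I start with the drawing: `CCOC(=O)[C:2]1=[C:5](C#N)[C@H:9]2O[C@@H:6]1[CH:4]=[CH:7]2>>CCOC(=O)[C:2]#[C:5]C#N.o1[cH:9][cH:7][cH:4][cH:6]1`. C2 carries the ester group and C5 carries the cyano group. C2 and C5 share a double bond in the reactant. C2 is bonded to C6 and C5 is bonded to C9. C6 and C9 are the two carbons tied to the bridging oxygen. C4 and C7 link them through a second double bond. On the right I see an alkyne that keeps both groups, and furan.

The step drawn here, read from left to right, is a retro-Diels-Alder loss of an alkyne from a 7-oxanorbornadiene to a furan.

I commit to the bond changes. C9-C5 breaks and C6-C2 breaks. C2-C5 rises to a triple bond. C9-C7 and C4-C6 rise to double bonds, and C7-C4 drops to a single bond.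

How high is the climb? The forecaster reasoned that compressed angles at C6 and C9 would make this cleavage easy. It reasoned that the ester and cyano groups would stabilise negative charge on the alkyne fragment. The forecaster thought that forming furan would be the main driving force. The forecaster guessed a barrier from these features. The forecaster reasoned that a triple bond in place of a double bond and two single bonds would not be strongly favoured. The forecaster expected the reaction to be uphill in electronic energy.

I need a convention before any energy: the level is ωB97M-V/def2-TZVP//B3LYP-D3(BJ)/def2-SVP in the gas phase, the energies are given in electronic energy and a barrier is counted from the reactant at its lowest located minimum, unless something else is named. The calculation gives a 40.1 kcal/mol barrier at ωB97M-V/def2-TZVP//B3LYP-D3(BJ)/def2-SVP in the gas phase, in electronic energy, above the reactant at its lowest located minimum. The blind forecast of 27.0 kcal/mol for the barrier in electronic energy above the reactant at its lowest located minimum at ωB97M-V/def2-TZVP//B3LYP-D3(BJ)/def2-SVP in the gas phase came out 13.1 kcal/mol too low.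

Now I walk through the kinds of energy. Zero-point energy is the vibrational energy that a molecule keeps even in its lowest state. That term brings me to a 37.8 kcal/mol barrier at ωB97M-V/def2-TZVP//B3LYP-D3(BJ)/def2-SVP in the gas phase, in electronic energy with zero-point energy, above the reactant at its lowest located minimum. Enthalpy brings a 38.4 kcal/mol barrier at ωB97M-V/def2-TZVP//B3LYP-D3(BJ)/def2-SVP in the gas phase, in enthalpy, above the reactant at its lowest located minimum. Free energy brings a 36.8 kcal/mol barrier at ωB97M-V/def2-TZVP//B3LYP-D3(BJ)/def2-SVP in the gas phase, in free energy (harmonic, 1 atm), above the reactant at its lowest located minimum. With the treatment of the low modes I reach a 37.1 kcal/mol barrier at ωB97M-V/def2-TZVP//B3LYP-D3(BJ)/def2-SVP in the gas phase, in free energy (low modes after Grimme, 1 atm), above the reactant at its lowest located minimum. Next I change the standard state. I note a 36.8 kcal/mol barrier at ωB97M-V/def2-TZVP//B3LYP-D3(BJ)/def2-SVP in the gas phase, in free energy (harmonic, 1 M), above the reactant at its lowest located minimum, and then a 37.1 kcal/mol barrier at ωB97M-V/def2-TZVP//B3LYP-D3(BJ)/def2-SVP in the gas phase, in free energy (low modes after Grimme, 1 M), above the reactant at its lowest located minimum.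

Where does the count begin? The path has a minimum of its own at the reactant end. Counted from there, the calculation shows a 40.0 kcal/mol barrier at ωB97M-V/def2-TZVP//B3LYP-D3(BJ)/def2-SVP in the gas phase, in electronic energy, above the minimum at the reactant end of the path.

Now I turn to where the step leads. I get a reaction energy of 24.3 kcal/mol at ωB97M-V/def2-TZVP//B3LYP-D3(BJ)/def2-SVP in the gas phase, in electronic energy, between the separate, relaxed molecules of the two sides. The blind forecast of 7.0 kcal/mol for the reaction energy in electronic energy between the separate, relaxed molecules of the two sides at ωB97M-V/def2-TZVP//B3LYP-D3(BJ)/def2-SVP in the gas phase came out 17.3 kcal/mol too low. I also read a reaction energy of 19.2 kcal/mol at ωB97M-V/def2-TZVP//B3LYP-D3(BJ)/def2-SVP in the gas phase, in electronic energy, between the minima at the two ends of the path. The path has a reaction energy of 12.9 kcal/mol at B3LYP-D3(BJ)/def2-SVP in the gas phase, in electronic energy, between the minima at the two ends of the path.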